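Read as drawn, the reacting atoms have plain surroundings. In the alcohol `CCC[CH2:8][OH:7]`, C8 carries O7, H8, a further hydrogen and a propyl chain, and O7 carries H7. In the aldehyde `c1coc(C[CH:9]=[O:2])n1`, C9 is double-bonded to O2 and carries one hydrogen and a methylene group. That methylene is attached to an oxazole ring, a five-membered ring holding one oxygen and one nitrogen, at the carbon between those two ring atoms. The drawn products are `CCC[CH:8]=[O:7]` and `c1coc(C[CH2:9][OH:2])n1`.

As drawn, from left to right, this step is an uncatalysed transfer of two hydrogens from an alcohol to a carbonyl group.

H8 passes from C8 to C9, and H7 passes from O7 to O2. H8-C8 and O7-H7 break, while H8-C9 and H7-O2 form. In the drawn products C8-O7 rises to a double bond and C9-O2 drops to a single bond.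

The forecaster pictured both hydrogens in flight at once, through a single transition state along one continuous stage. The forecaster reasoned that the exchange should be close to thermoneutral, so the transition state should sit near the middle of the path. It argued that pushing a hydride onto a carbonyl carbon should be costly without a metal or acid to polarize the carbonyl, and it expected the barrier to reflect that cost. It thought H7 would be the more mobile hydrogen, so O7-H7 should change before H8-C9.

Two conventions apply from here on. What follows is electronic energy at B3LYP-D3(BJ)/def2-SVP in the gas phase, with each barrier counted from the complex of the two partners, wherever nothing else is named. By bond order is meant the Wiberg bond order in the IAO basis, by charge the IAO charge.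

The four bonds to H8 and H7 are the ones to read: at 2% of the stretch of the path in which the bonds change, the electronic energy at B3LYP-D3(BJ)/def2-SVP in the gas phase is 10.7 kcal/mol above the complex of the two partners, with H8-C9 at 1.88 Å (bond order 0.06), H7-O2 at 1.68 Å (0.09), H8-C8 at 1.11 Å (0.87), O7-H7 at 0.98 Å (0.78).

Where does the transition state lie? The transition state lies at 49% of the stretch of the path in which the bonds change. The blind forecast that the transition state would be central holds: judged by how far the bond changes have come at the transition state, 49% on average (under 40% early, over 60% late), the transition state is central; the per cent of the stretch says where it lies on the way, which is another measure.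

How high is the barrier? The calculation gives a 32.2 kcal/mol barrier above the complex of the two partners, in electronic energy at ωB97M-V/def2-TZVP//B3LYP-D3(BJ)/def2-SVP in the gas phase. The path itself runs over a 27.8 kcal/mol barrier above the complex of the two partners, in electronic energy at B3LYP-D3(BJ)/def2-SVP in the gas phase. The blind forecast of 33.0 kcal/mol for the barrier in electronic energy above the complex of the two partners at B3LYP-D3(BJ)/def2-SVP in the gas phase came out 5.2 kcal/mol too high.

Do the bonds change together or one after the other? Along the path H8-C8 and O7-H7 change together. For the sequence, the blind forecast that O7-H7 would change before H8-C9 along the path stays open: the calculation does not settle it. The forecast that the path would run in one stage holds: the path runs in one stage.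

What of H8 at the transition state? At the transition state, H8-C8 and H8-C9 are about equally far along. And H7? H7-O2 and O7-H7 are about equally far along at the transition state.

The bonds to read next are H8-C9 and H7-O2: at 98% of the stretch of the path in which the bonds change, the electronic energy at B3LYP-D3(BJ)/def2-SVP in the gas phase is 8.2 kcal/mol above the complex of the two partners, with H8-C9 at 1.10 Å (bond order 0.88), H7-O2 at 0.98 Å (0.76), H8-C8 at 1.87 Å (0.05), O7-H7 at 1.62 Å (0.11).

The path goes on beyond the point at 98% of that stretch: the energy there is still 11.3 kcal/mol above the minimum at the product end of the path. Overall the step has a reaction energy of -3.1 kcal/mol between the minima at the two ends of the path, in electronic energy at B3LYP-D3(BJ)/def2-SVP in the gas phase.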